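`C[S:3]C(F)(F)F.C[C:7](=[O:4])[O:2][OH:9]`

In this case two carbon groups flank the sulfur S3 of the sulfide, a methyl group and a trifluoromethyl group, and the partner is peracetic acid, whose carbon C7 bears a methyl group, the carbonyl oxygen O4 and the peroxide oxygen O2: `C[S:3]C(F)(F)F.C[C:7](=[O:4])[O:2][OH:9]>>C[S@@:3](C(F)(F)F)=[O:9].C[C:7]([OH:4])=[O:2]`. The peroxide chain runs from C7 through O2 to O9, and O9 carries H9, the one hydrogen on oxygen in either starting molecule.

Reading across the arrow settles what has to change. On the right S3 bears O9 in the sulfoxide `C[S@:3](=[O:9])C(F)(F)F`, so S3-O9 forms and O9-O2 breaks: the oxygen delivered to sulfur is the terminal one of the peroxide chain. That oxygen carries no hydrogen in the sulfoxide, so O9-H9 breaks as well, and H9 reappears on O4, where H9-O4 forms. The remaining atoms of the acid rearrange around C7 in the acetic acid `C[C:7](=[O:2])[OH:4]`: C7-O4 drops to a single bond and O2-C7 rises to a double bond. The oxygen that was the peroxide link is therefore the carbonyl oxygen of the product, and the oxygen that was the carbonyl oxygen now carries the hydrogen. Two bonds form and two break; the other two changes are changes of order at C7. The methyl group on S3, the methyl group on C7 and the trifluoromethyl group keep all their bonds. S3 is a stereocentre in the drawn sulfoxide, with a methyl group, a trifluoromethyl group and O9 around it. The calculation treats all of this as one step, with one saddle point between the complex of the two partners and the products.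

Each number in a solvent rests on single points at the gas-phase geometries, in electronic energy at B3LYP-D3(BJ)/def2-SVP, and is set against the gas phase; the barrier is counted from the complex of the two partners; up to 0.5 kcal/mol counts as about the same. For this oxygen transfer the calculation finds a barrier of 20.9 kcal/mol in the gas phase. In the conductor-like model acetonitrile lowers the barrier by 5.3 kcal/mol and toluene lowers it by 2.8 kcal/mol. In SMD acetonitrile lowers the barrier by 2.8 kcal/mol and toluene lowers it by 1.2 kcal/mol. Between the conductor-like model and SMD the barrier differs most for acetonitrile: by 2.5 kcal/mol, SMD's being the higher.

By charge is meant the IAO charge. The named atoms as drawn are S3, the sulfur of the sulfide, and O2, O4, O9, C7 and H9, the three oxygens, the carbonyl carbon and the peroxide hydrogen of the acid; at them S3-O9 and H9-O4 form, O9-H9 and O9-O2 break, C7-O4 drops to a single bond and O2-C7 rises to a double bond. At the transition state the named atoms bear 0.79 e more charge, signs aside, than at the reactant end of the path. Take 100 steps computed alike whose named atoms bear over 0.10 e more charge, signs aside, at the transition state: acetonitrile in the conductor-like model lowers the barrier in 64 of them, leaves it about the same in 20 and raises it in 16; this step is among the 64 with the lower barrier; in SMD acetonitrile lowers this step's barrier.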